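How high is the barrier of this azide step, when one saddle point seems to carry several numbers?

Let us begin with the structures, and read the barrier off only once we know what moves: `CC(C)[C:5](C(C)C)=[CH:3][CH2:2][N:7]=[N+:4]=[N-:1]>>CC(C)[C:5](C(C)C)([CH:3]=[CH2:2])[N:1]=[N+:4]=[N-:7]`. On the left, the azide chain sits on C2, a methylene carbon, through N7. C2 is joined to C3, which carries one hydrogen and is double-bonded to C5, and C5 bears two isopropyl groups. On the right, C5 still holds both isopropyl groups, and now also the azide, through N1, and a vinyl group made of C3 and C2. So the N1-C5 bond forms and the N7-C2 bond breaks. C2-C3 rises to a double bond, and C3-C5 drops to a single bond.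

As drawn, from left to right, this step is a [3,3]-sigmatropic shift of an allylic azide (Winstein rearrangement).

How high does the saddle point of this step stand above the reactant? And how far does that number move with the kind of energy, and with the level?

The level is ωB97M-V/def2-TZVP//B3LYP-D3(BJ)/def2-SVP in the gas phase and the energies are given in electronic energy, unless something else is named; a barrier is counted from the reactant at its lowest located minimum. On that footing the step has a barrier in electronic energy above the reactant at its lowest located minimum at ωB97M-V/def2-TZVP//B3LYP-D3(BJ)/def2-SVP in the gas phase that comes to 25.6 kcal/mol.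

Now go through the kinds of energy, one term at a time. Zero-point energy is the energy of vibration that a molecule keeps even in its lowest vibrational state. Including it, the calculation arrives at a barrier in electronic energy with zero-point energy above the reactant at its lowest located minimum at ωB97M-V/def2-TZVP//B3LYP-D3(BJ)/def2-SVP in the gas phase that comes to 24.6 kcal/mol. Going from electronic energy to electronic energy with zero-point energy at B3LYP-D3(BJ)/def2-SVP in the gas phase moves the barrier, counted from the reactant at its lowest located minimum, by 1.0 kcal/mol, which counts as about the same.

Enthalpy comes next, with a barrier in enthalpy above the reactant at its lowest located minimum at ωB97M-V/def2-TZVP//B3LYP-D3(BJ)/def2-SVP in the gas phase that comes to 24.0 kcal/mol. Going from electronic energy to enthalpy at B3LYP-D3(BJ)/def2-SVP in the gas phase lowers the barrier, counted from the reactant at its lowest located minimum, by 1.6 kcal/mol.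

Then free energy enters, as a barrier in free energy (harmonic, 1 atm) above the reactant at its lowest located minimum at ωB97M-V/def2-TZVP//B3LYP-D3(BJ)/def2-SVP in the gas phase that comes to 26.8 kcal/mol. Going from electronic energy to free energy (harmonic, 1 atm) at B3LYP-D3(BJ)/def2-SVP in the gas phase raises the barrier, counted from the reactant at its lowest located minimum, by 1.2 kcal/mol.

The low modes are the next setting, and their treatment brings a barrier in free energy (low modes after Grimme, 1 atm) above the reactant at its lowest located minimum at ωB97M-V/def2-TZVP//B3LYP-D3(BJ)/def2-SVP in the gas phase that comes to 25.7 kcal/mol. Going from electronic energy to free energy (low modes after Grimme, 1 atm) at B3LYP-D3(BJ)/def2-SVP in the gas phase moves the barrier, counted from the reactant at its lowest located minimum, by 0.1 kcal/mol, which counts as about the same.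

The standard state is the final setting, and here the calculation has a barrier in free energy (harmonic, 1 M) above the reactant at its lowest located minimum at ωB97M-V/def2-TZVP//B3LYP-D3(BJ)/def2-SVP in the gas phase that comes to 26.8 kcal/mol, beside a barrier in free energy (low modes after Grimme, 1 M) above the reactant at its lowest located minimum at ωB97M-V/def2-TZVP//B3LYP-D3(BJ)/def2-SVP in the gas phase that comes to 25.7 kcal/mol.

Now keep the geometries as they are and vary only the method applied to them. With the saddle point and the minima on both sides kept as optimised at B3LYP-D3(BJ)/def2-SVP, the barrier in electronic energy above the reactant at its lowest located minimum in the gas phase comes to 23.3 kcal/mol at B3LYP-D3(BJ)/def2-SVP, 25.3 kcal/mol at M06-2X/6-311+G(d,p), 25.5 kcal/mol at M06-2X/6-31G(d), 25.2 kcal/mol at PBE0-D3(BJ)/def2-TZVP and 25.6 kcal/mol at ωB97M-V/def2-TZVP. Each of these can also be set against the level of the geometry itself. In electronic energy in the gas phase, the change from B3LYP-D3(BJ)/def2-SVP to M06-2X/6-311+G(d,p)//B3LYP-D3(BJ)/def2-SVP raises the barrier, counted from the reactant at its lowest located minimum, by 2.0 kcal/mol. Likewise, in electronic energy in the gas phase, the change from B3LYP-D3(BJ)/def2-SVP to M06-2X/6-31G(d)//B3LYP-D3(BJ)/def2-SVP raises the barrier, counted from the reactant at its lowest located minimum, by 2.2 kcal/mol. And in electronic energy in the gas phase, the change from B3LYP-D3(BJ)/def2-SVP to PBE0-D3(BJ)/def2-TZVP//B3LYP-D3(BJ)/def2-SVP raises the barrier, counted from the reactant at its lowest located minimum, by 1.9 kcal/mol.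

That leaves the far side of the saddle point, where the tertiary azide `C=CC(N=[N+]=[N-])(C(C)C)C(C)C` stands. The step has a reaction energy in electronic energy between the minima at the two ends of the path at ωB97M-V/def2-TZVP//B3LYP-D3(BJ)/def2-SVP in the gas phase that comes to 2.6 kcal/mol. The path also has a reaction energy in electronic energy between the minima at the two ends of the path at B3LYP-D3(BJ)/def2-SVP in the gas phase that comes to 3.4 kcal/mol.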